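`FC(F)(F)[C:5]#[N+:8][S-:7].C[C:3](C)=[CH:1]CC#N`

Two bonds have to be made, C5-C1 and S7-C3, and the drawn equation carries the labels of all four atoms: `FC(F)(F)[C:5]#[N+:8][S-:7].C[C:3](C)=[CH:1]CC#N>>C[C:3]1(C)[S:7][N:8]=[C:5](C(F)(F)F)[C@@H:1]1CC#N`. The step drawn here, read from left to right, is a 1,3-dipolar cycloaddition of a nitrile sulfide to an alkene. In `FC(F)(F)[C:5]#[N+:8][S-:7]`, C5 carries the trifluoromethyl group and stands in a triple bond to N8; N8 holds the formal positive charge and is joined to S7, which holds the formal negative charge. The reacting unit is thus a chain of three atoms, C5, N8 and S7, whose two ends are C5 and S7. In `C[C:3](C)=[CH:1]CC#N`, C3 carries two methyl groups and a double bond to C1, while C1 carries one hydrogen and a methylene group that bears the cyano group. The two new bonds join the ends of the chain to the two alkene carbons: C5 to C1, and S7 to C3. A bond that breaks outright appears nowhere in the drawing. Two further bonds change as drawn: C5-N8 goes from a triple to a double bond, and C1-C3 drops to a single bond. The drawn product, `CC1(C)SN=C(C(F)(F)F)[C@@H]1CC#N`, contains a five-membered ring of three carbons, one sulfur and one nitrogen. The trifluoromethyl group, the two methyl groups and the side chain with the cyano group stay on the ring carbons.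

What remains open is how the energy and the two new bonds run along the path. Two conventions are needed to read it. By bond order is meant the Wiberg bond order in the IAO basis, by charge the IAO charge. Unless something else is named, an energy here is an electronic energy at B3LYP-D3(BJ)/def2-SVP in the gas phase, and a barrier is counted from the complex of the two partners. What lengths and bond orders do C5-C1 and S7-C3 show along the stretch in which the bonds change? 25% into the stretch of the path in which the bonds change, the electronic energy at B3LYP-D3(BJ)/def2-SVP in the gas phase stands at 11.1 kcal/mol above the complex of the two partners; C5-C1 is 2.27 Å long (bond order 0.24), S7-C3 is 2.98 Å long (0.17). Where does the transition state lie? The transition state comes at 27% of the stretch of the path in which the bonds change. How high does it stand? The climb comes out as an 11.2 kcal/mol barrier in electronic energy above the complex of the two partners at B3LYP-D3(BJ)/def2-SVP in the gas phase; beside it stands a 14.8 kcal/mol barrier in electronic energy above the complex of the two partners at ωB97M-V/def2-TZVP//B3LYP-D3(BJ)/def2-SVP in the gas phase. How far have the two forming bonds moved at that point? The two forming bonds have made 24% of their change in bond order at the transition state, on average: by that measure (under 40% early, over 60% late) it is early; where it lies on the way, in per cent of the stretch, is another measure. Along the path the bonds change in one stage. Again C5-C1 and S7-C3 are the bonds to read. 50% into the stretch of the path in which the bonds change, the electronic energy at B3LYP-D3(BJ)/def2-SVP in the gas phase stands at 3.4 kcal/mol above the complex of the two partners; C5-C1 is 1.90 Å long (bond order 0.66), S7-C3 is 2.76 Å long (0.47). The point at 50% of that stretch is not the path's end: its energy stands 45.5 kcal/mol above the minimum at the product end of the path. The step has a -42.1 kcal/mol reaction energy in electronic energy between the minima at the two ends of the path at B3LYP-D3(BJ)/def2-SVP in the gas phase. For steps of this kind the more reliable ωB97M-V/def2-TZVP puts the reaction energy about 10 kcal/mol lower than B3LYP-D3(BJ)/def2-SVP does, which would make it about -52 kcal/mol for this step.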